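`C[C@@H:9](C(F)(F)F)[CH2:8][N+:3](C)(C)[O-:4]`

I start with what both reactions share. N3 bears a positive formal charge, two methyl groups and O4, and O4 bears the negative formal charge. N3 sits on the methylene C8, and C8 is bonded to C9, which carries H9 and a methyl group. In both reactions O4 takes H9 from C9: H9-O4 forms, H9-C9 breaks, C8-N3 breaks, and C9-C8 rises to a double bond. The same molecule, `C[N:3](C)[OH:4]`, comes off in both.

One group differs, the group on C9. The trifluoromethyl member is `C[C@H:9]([CH2:8][N+:3](C)(C)[O-:4])C(F)(F)F`, and the acetyl(methyl)amino member is `CC(=O)N(C)[C@H:9](C)[CH2:8][N+:3](C)(C)[O-:4]`. H9-C9 breaks at C9. The varied group therefore sits directly on an atom that gives up a bond. What does the swap do to the barrier? Which bonds respond at the transition state, and what happens at C9 itself?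

I settle the energies now. Unless something else is named, an energy here is an electronic energy at ωB97M-V/def2-TZVP on geometries from B3LYP-D3(BJ)/def2-SVP in the gas phase, and a barrier is counted from the reactant at its lowest located minimum. In the calculation, going from the trifluoromethyl member to the acetyl(methyl)amino member raises the barrier in electronic energy above the reactant at its lowest located minimum at ωB97M-V/def2-TZVP//B3LYP-D3(BJ)/def2-SVP in the gas phase by 5.4 kcal/mol, from 23.5 kcal/mol to 28.9 kcal/mol.

Now I go to the transition states, bond by bond. Bond orders are Wiberg bond orders in the IAO basis and charges are IAO charges, at B3LYP-D3(BJ)/def2-SVP. The group sits on C9, so I take H9-C9 and H9-O4 to begin with. How far has each come? At the transition state of the trifluoromethyl member, H9-C9 and H9-O4 are about equally far along. H9-O4, H9-C9 and C8-N3 are about equally far along at the transition state of the acetyl(methyl)amino member. The two members are about the same in the share of its change in bond order that H9-O4 has made, the share of its change in bond order that H9-C9 has made, the charge on H9, the charge on C8 and the charge on O4, all at the transition state.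

I move on to C8-N3. C8 stands next to the carbon bearing the group. How far has this bond come? The share of its change in bond order that C8-N3 has made at the transition state of the trifluoromethyl member, 45%, is smaller than that at the transition state of the acetyl(methyl)amino member, 52%.

What charge sits on the atom that bears the group? The charge on C9 at the transition state of the acetyl(methyl)amino member, -0.07 e, is more positive than that at the transition state of the trifluoromethyl member, -0.22 e. I check N3 as well, and the calculation has N3 with a charge of 0.15 e at the transition state of the trifluoromethyl member and N3 with a charge of 0.13 e at the transition state of the acetyl(methyl)amino member.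

Where on the path do the saddle points lie? The transition state is central in both members.

The step ends at the separate molecules of the product side, and there the reaction energy in electronic energy between the separate, relaxed molecules of the two sides at ωB97M-V/def2-TZVP//B3LYP-D3(BJ)/def2-SVP in the gas phase for the acetyl(methyl)amino member, 6.3 kcal/mol, is lower than that for the trifluoromethyl member, 7.6 kcal/mol.

I finish with one more computed comparison of the barriers: the barrier in electronic energy above the reactant at its lowest located minimum at B3LYP-D3(BJ)/def2-SVP in the gas phase for the trifluoromethyl member, 15.8 kcal/mol, is lower than that for the acetyl(methyl)amino member, 19.4 kcal/mol.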